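`[Cu:1]<-1(<-[P:4](c2ccccc2)(c2ccccc2)c2ccccc2)([B:2]2OCCO2)<-[CH:5](CS(=O)(c2sc(nn2)-c2cc(OC)c(c(OC)c2)OC)=O)=[CH2:3]1`

The triphenylphosphine on Cu1, the glycol ring on B2 and the thiadiazolyl sulfone with its trimethoxyphenyl end all come through this step intact. Here a boryl copper alkene complex turns into an alkyl copper product: `[Cu:1]<-1(<-[P:4](c2ccccc2)(c2ccccc2)c2ccccc2)([B:2]2OCCO2)<-[CH:5](CS(=O)(c2sc(nn2)-c2cc(OC)c(c(OC)c2)OC)=O)=[CH2:3]1>>[Cu:1](<-[P:4](c1ccccc1)(c1ccccc1)c1ccccc1)[C@H:5]([CH2:3][B:2]1OCCO1)CS(c1nnc(-c2cc(c(c(c2)OC)OC)OC)s1)(=O)=O`.

In kind, the step is an insertion of an alkene into a copper-boron bond that leaves copper on the inner carbon. An arrow in the drawing shows a ligand atom that lends electrons to the metal, and neighbouring carbons with arrows are held side-on as one unit. The ligands on Cu1 at the start include triphenylphosphine and a boryl group. The alkene C5-C3 completes the set on Cu1, with a methylene linking C5 to the sulfone. Both energies and geometries were computed with OrbMol v2, which is a neural network potential; OrbMol v2 imitates ωB97M-V/def2-TZVPD, and a small network trained at this level on similar steps corrected both geometries and energies. By the drawing, C3-B2 forms, and Cu1-B2 and Cu1-C3 break. The drawing set the direction of addition, the calculation did not choose it, and the direction with Cu1 on C3 is not part of this account. Just this step of the cycle was computed. No other reactive group of the molecule was tried. The complex was taken as a singlet at all three points.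

The forecaster saw the drawing, the kind of step, the method and a note on the starting form, and no number. The forecaster noted the methylene between C5 and the sulfone, and it reasoned that the alkene felt the sulfonyl group and the electron-poor thiadiazole by induction alone, enough to pull its acceptor orbital down a little. It expected the strongly donating boryl group to attack the unhindered terminal carbon C3 while copper slid onto C5, where the electron-withdrawing neighbour eased the developing negative charge. It judged triphenylphosphine a weaker donor than the carbenes often used on copper, and reasoned that the more electrophilic metal held the alkene more firmly at the start, offsetting part of any gain in boryl reactivity. It pictured a saddle with copper, boron and both alkene carbons in one ring-like array, early to middling in character, and placed the barrier above that of a conjugated acceptor and below that of a plain alkyl alkene. It reasoned that trading the copper-boron bond and the pi bond for a strong carbon-boron bond and a copper-alkyl bond made the step clearly downhill, with the lost alkene hold on copper partly repaid by a sulfonyl oxygen reaching the metal in the product. For that early to middling saddle, it expected Cu1-B2 to stretch only moderately.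

The scale is gas-phase electronic energy, from the first minimum. The path climbs to a saddle point 5.1 kcal/mol above the start. The path started from one initial conformer. The forecast of 10.0 kcal/mol for the barrier ended up 4.9 kcal/mol too high. The second minimum sits 33.8 kcal/mol below the first. The guess for the end minus the start, -21.0 kcal/mol, was 12.8 kcal/mol too high. Cu1-B2 is 2.03 Å both at the outset and at the top. The forecast of 2.14 Å for Cu1-B2 in the transition state came out 0.11 Å too long. Cu1-C3 is 1.96 Å at the top, against 2.06 Å at the outset and 2.83 Å at the finish. C5-C3 passes from 1.38 Å at the outset to 1.47 Å at the top and to 1.54 Å at the finish. Cu1-C5 runs from 2.12 Å at the outset to 2.02 Å at the top and to 1.96 Å at the finish. At the outset Cu1-P4 is 2.28 Å, at the top 2.19 Å, at the finish 2.21 Å. At the finish C3-B2 is 1.56 Å. The saddle-point length of C3-B2 is left out, as the method fixes it less well.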